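I start with the structures as drawn, `[CH2:4]=[CH:7]/[CH:8]=[CH:1]\[C:5](=[CH2:2])Oc1ccccc1` and `[CH2:4]=[CH:7]/[CH:8]=[CH:1]\[C:5](=[CH2:2])c1cccnc1`. Each is an open chain of six carbons with three double bonds, and its two methylene ends are C4 and C2. C4-C2 forms and closes the chain into a six-membered ring, which gives `[CH:8]1=[CH:7][CH2:4][CH2:2][C:5](Oc2ccccc2)=[CH:1]1` in the phenoxy case and `[CH:8]1=[CH:7][CH2:4][CH2:2][C:5](c2cccnc2)=[CH:1]1` in the 3-pyridyl case. Around the ring, C5-C2, C8-C1 and C4-C7 drop to single bonds and C1-C5 and C7-C8 rise to double bonds, and C5 carries a double bond on both sides of the arrow. The one change is the group on C5: a phenoxy group tied on through oxygen, or a 3-pyridyl group tied on through a ring carbon. C5 is next to C2, one end of the new bond, and the varied group stands on neither end.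

The forecaster reasoned that the phenoxy oxygen would feed electrons into the C5-C2 double bond of the reactant. It expected that help to fade as the ring closed, so that the group would favour the starting triene over the transition state. The forecaster thought the aryl ether would also resist flattening. It reasoned that the 3-pyridyl ring would take up a little electron density from the closing ring, and that this help would grow along the path. The forecaster concluded that the 3-pyridyl member would have the lower barrier, and it guessed a size for the gap.

What follows is electronic energy at ωB97M-V/def2-TZVP on geometries from B3LYP-D3(BJ)/def2-SVP in the gas phase wherever nothing else is named, with each barrier counted from the reactant at its lowest located minimum. As to the ordering of the two members, the blind forecast that the 3-pyridyl member would have the lower barrier holds: the barrier in electronic energy above the reactant at its lowest located minimum at ωB97M-V/def2-TZVP//B3LYP-D3(BJ)/def2-SVP in the gas phase for the phenoxy member, 29.3 kcal/mol, is higher than that for the 3-pyridyl member, 26.9 kcal/mol. The blind forecast of 2.0 kcal/mol for the gap by which the 3-pyridyl member would lie below the other, both barriers taken in electronic energy above the reactant at its lowest located minimum at ωB97M-V/def2-TZVP//B3LYP-D3(BJ)/def2-SVP in the gas phase, came out 0.4 kcal/mol too small, which counts as a hit.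

Going from one group to the other on C5, the barrier in electronic energy above the reactant at its lowest located minimum at ωB97M-V/def2-TZVP//B3LYP-D3(BJ)/def2-SVP in the gas phase of the 3-pyridyl member lies 2.4 kcal/mol below that of the phenoxy member.

The bond to ask about now is C4-C2, the one that closes the ring. Bond orders are Wiberg bond orders in the IAO basis, at B3LYP-D3(BJ)/def2-SVP. For this new bond, the two members are about the same in the C4-C2 distance and the share of its change in bond order that C4-C2 has made, all at the transition state. Placed along the whole path, the transition state is central in both members.

Next comes the far end of the step, with the ring closed, where the reaction energy in electronic energy between the separate, relaxed molecules of the two sides at ωB97M-V/def2-TZVP//B3LYP-D3(BJ)/def2-SVP in the gas phase for the phenoxy member, -21.7 kcal/mol, and that for the 3-pyridyl member, -22.6 kcal/mol, are about the same. One further comparison comes from the method that supplied the geometries, where the barrier in electronic energy above the reactant at its lowest located minimum at B3LYP-D3(BJ)/def2-SVP in the gas phase for the 3-pyridyl member, 23.9 kcal/mol, is lower than that for the phenoxy member, 26.9 kcal/mol.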